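`CC[C:7](/[CH:8]=[CH:9]\[CH:3]=[CH:4]\C)=[C:5]=O`

Start with the groups on the drawing: an ethyl group sits on C7, next to C5, the carbon that carries the oxygen, and a methyl group sits on C4 at the end of the chain. The step as drawn is `CC[C:7](/[CH:8]=[CH:9]\[CH:3]=[CH:4]\C)=[C:5]=O>>CC[C:7]1=[CH:8][CH:9]=[CH:3][C@@H:4](C)[C:5]1=O`. The step drawn here, read from left to right, is a six-electron ring closure of a dienylketene to a cyclohexa-2,4-dienone. On the left stands the open-chain ketene `C/[CH:4]=[CH:3]/[CH:9]=[CH:8]\[C:7](=[C:5]=O)CC`: C5 is double-bonded to C7, and from C7 a chain runs through C8, C9 and C3 to C4, with double bonds at C8-C9 and C3-C4. On the right stands `CC[C:7]1=[CH:8][CH:9]=[CH:3][C@@H:4](C)[C:5]1=O`, a six-membered ring of C5, C7, C8, C9, C3 and C4, with C5 now a ketone carbon. C5-C4 is the one new bond, and it closes the ring. No bond between two atoms is gone outright: C5-C7 drops to a single bond, as do C8-C9 and C3-C4, while C7-C8 and C9-C3 rise to double bonds. C4 ends with four different partners, namely hydrogen, the methyl group, C3 and C5, and the product is drawn as a single stereoisomer at that carbon. The geometries come from B3LYP-D3(BJ)/def2-SVP and stay the same at both levels; the comparison is of electronic energies in the gas phase; reaction energies are differences between the reactant and the product, each at its lowest located minimum. From B3LYP-D3(BJ)/def2-SVP to B3LYP-D3(BJ)/def2-TZVP this step's reaction energy goes from -27.7 kcal/mol to -24.1 kcal/mol; the shift is +3.6 kcal/mol. Over 127 counted steps of this class, the same change of level shifts the reaction energy by +3.3 kcal/mol in the median, by +2.5 kcal/mol to +4.2 kcal/mol in eight of ten; this step is among those counted and lies inside that span. As to a further step of the class, the reaction energy at B3LYP-D3(BJ)/def2-TZVP is estimated as the one at B3LYP-D3(BJ)/def2-SVP plus 3.3 kcal/mol, usually to within 0.9 kcal/mol (how far the span above reaches from its median); it is the shift's spread that the margin measures: how near either level comes to the true value is another matter. This step by the rule: -27.7 kcal/mol plus 3.3 kcal/mol comes to -24.4 kcal/mol, where B3LYP-D3(BJ)/def2-TZVP gives -24.1 kcal/mol; 0.3 kcal/mol apart, inside the margin.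

How often such an estimate holds was counted on some computed cases of the class; for further cases it may hold less often.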